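A: Start with `[H]/[N:4]=[C:2](\O)CO[CH:3](C)[OH:9]`. C2 carries a hydroxyl group, a double bond to N4 and a methylene group. That methylene leads through an ether oxygen to C3. C3 holds a methyl group, the hydrogen H3 and the hydroxyl group made of O9 and H9.

B: And the product is `C[C:3](OC[CH:2](O)[NH2:4])=[O:9]`. What has to change?

A: Two hydrogens cross over. C3-H3 breaks and C2-H3 forms. O9-H9 breaks and N4-H9 forms. As drawn, C3-O9 rises to a double bond and C2-N4 drops to a single bond. C3 ends up as the carbonyl carbon of an acetate ester. C2 ends up with a hydroxyl group, an amino group and the former H3.

B: What shape does the saddle point take?

A: The reacting atoms form a ring of six atoms there: C2, N4, H9, O9, C3 and H3. The saddle point and the minima on both sides were optimised at B3LYP-D3(BJ)/def2-SVP. The other levels are single points on those structures.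

B: Then two questions stay open. How high is the barrier at the level of the geometries, and what do the other two levels make of it? State your convention before any energy.

A: Here it is: unless something else is named, an energy here is an electronic energy at B3LYP-D3(BJ)/def2-SVP in the gas phase, and a barrier is counted from the minimum at the reactant end of the path.

B: Now the barriers, level by level.

A: For this double hydrogen transfer, the barrier in electronic energy above the minimum at the reactant end of the path in the gas phase, always with the saddle point and the minima on both sides as optimised at B3LYP-D3(BJ)/def2-SVP, comes to 38.1 kcal/mol at B3LYP-D3(BJ)/def2-SVP, 45.5 kcal/mol at M06-2X/def2-TZVP and 42.8 kcal/mol at ωB97M-V/def2-TZVP.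

B: And the reaction energies?

A: At the level of the geometries the step has a reaction energy of -8.9 kcal/mol in electronic energy between the minima at the two ends of the path at B3LYP-D3(BJ)/def2-SVP in the gas phase. The next level yields a reaction energy of -9.6 kcal/mol in electronic energy between the minima at the two ends of the path at M06-2X/def2-TZVP//B3LYP-D3(BJ)/def2-SVP in the gas phase. The third level yields a reaction energy of -10.7 kcal/mol in electronic energy between the minima at the two ends of the path at ωB97M-V/def2-TZVP//B3LYP-D3(BJ)/def2-SVP in the gas phase.

B: How large are the shifts of the barrier against the level of the geometries, in the same order?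

A: For the second level, in electronic energy in the gas phase, the change from B3LYP-D3(BJ)/def2-SVP to M06-2X/def2-TZVP//B3LYP-D3(BJ)/def2-SVP raises the barrier, counted from the minimum at the reactant end of the path, by 7.4 kcal/mol.

B: And for the third?

A: There, in electronic energy in the gas phase, the change from B3LYP-D3(BJ)/def2-SVP to ωB97M-V/def2-TZVP//B3LYP-D3(BJ)/def2-SVP raises the barrier, counted from the minimum at the reactant end of the path, by 4.7 kcal/mol.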